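In the six-membered ring of `CC(C)C[c:2]1[n:7][n:6][cH:8][n:5][n:3]1`, C2 carries the isobutyl group and C8 carries a hydrogen. Each of these two carbons stands between two ring nitrogens: C2 between N3 and N7, C8 between N5 and N6. The partner `[CH:1]#[CH:11]` has one hydrogen on each of C1 and C11, and no other group.

What do these two molecules do? The step as drawn is `CC(C)C[c:2]1[n:7][n:6][cH:8][n:5][n:3]1.[CH:1]#[CH:11]>>CC(C)C[C@:2]12[N:7]=[N:6][C@H:8]([N:5]=[N:3]1)[CH:11]=[CH:1]2`. The step drawn here, read from left to right, is a Diels-Alder reaction of an azine with an alkyne.

Which bonds change? Two bonds form, C2-C1 and C8-C11, so C2 and C8 become the bridgeheads of a bicyclic product. C2 keeps its isobutyl group and C8 its hydrogen. N3-N5 and N7-N6 rise to double bonds, and C1-C11, a triple bond as drawn, is a double bond in the product.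

How hard should this step be, judged from the structures alone? The forecaster reasoned that the ring was strongly electron-deficient, and that its low-lying empty orbital would interact well with the filled orbital of the alkyne. The forecaster judged acetylene an unactivated partner, and it expected a barrier above those of activated partners. The isobutyl group on C2 should be a weak donor, and it should raise the ring's accepting orbital and the barrier slightly.

What should the step release? The forecaster reasoned that two strong carbon-carbon single bonds would replace a carbon-carbon pi bond and the delocalization of the ring. It expected the step to release energy, and it expected the bicyclic cage and the lost ring stabilization to hold that release back.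

How high is the barrier? The setting, unless another is named: electronic energy, ωB97M-V/def2-TZVP//B3LYP-D3(BJ)/def2-SVP, the gas phase, with a barrier measured from the separated molecules. The climb to the saddle point comes out as an 18.0 kcal/mol barrier at ωB97M-V/def2-TZVP//B3LYP-D3(BJ)/def2-SVP in the gas phase, in electronic energy, above the separated molecules. The blind forecast of 23.0 kcal/mol for the barrier in electronic energy above the separated molecules at ωB97M-V/def2-TZVP//B3LYP-D3(BJ)/def2-SVP in the gas phase proved 5.0 kcal/mol too high.

What does the level of theory do to that number? On the geometries optimised at B3LYP-D3(BJ)/def2-SVP, the saddle point's and those of the minima on both sides, the barrier in electronic energy above the separated molecules in the gas phase comes to 13.9 kcal/mol at B3LYP-D3(BJ)/def2-SVP, 16.8 kcal/mol at B3LYP-D3(BJ)/def2-TZVP, 17.5 kcal/mol at ωB97X-D/def2-SVP, 20.2 kcal/mol at ωB97X-D/def2-TZVP and 18.0 kcal/mol at ωB97M-V/def2-TZVP. Three of these values can be read against the level of the geometry. The basis set comes first: set against B3LYP-D3(BJ)/def2-SVP, B3LYP-D3(BJ)/def2-TZVP//B3LYP-D3(BJ)/def2-SVP raises the barrier, counted from the separated molecules, by 2.9 kcal/mol; both barriers are in electronic energy in the gas phase. Next the functional changes: set against B3LYP-D3(BJ)/def2-SVP, ωB97X-D/def2-SVP//B3LYP-D3(BJ)/def2-SVP raises the barrier, counted from the separated molecules, by 3.6 kcal/mol; both barriers are in electronic energy in the gas phase. With both changed, set against B3LYP-D3(BJ)/def2-SVP, ωB97X-D/def2-TZVP//B3LYP-D3(BJ)/def2-SVP raises the barrier, counted from the separated molecules, by 6.3 kcal/mol; both barriers are in electronic energy in the gas phase.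

How far does a continuum solvent move the barrier? Going from the gas phase to a conductor-like polarizable continuum model of acetonitrile at B3LYP-D3(BJ)/def2-SVP, in electronic energy, moves the barrier, counted from the separated molecules, by 0.1 kcal/mol: the two values count as about the same. With a second model of the same solvent, going from the gas phase to the SMD (solvation model based on density) continuum model of acetonitrile at B3LYP-D3(BJ)/def2-SVP, in electronic energy, raises the barrier, counted from the separated molecules, by 1.1 kcal/mol. For the other solvent, going from the gas phase to a conductor-like polarizable continuum model of toluene at B3LYP-D3(BJ)/def2-SVP, in electronic energy, moves the barrier, counted from the separated molecules, by 0.2 kcal/mol: the two values count as about the same. In its second model, going from the gas phase to the SMD (solvation model based on density) continuum model of toluene at B3LYP-D3(BJ)/def2-SVP, in electronic energy, raises the barrier, counted from the separated molecules, by 1.9 kcal/mol.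

Where does the step lead? The path ends with a -35.5 kcal/mol reaction energy at ωB97M-V/def2-TZVP//B3LYP-D3(BJ)/def2-SVP in the gas phase, in electronic energy, between the minima at the two ends of the path. Beside it stands a -36.0 kcal/mol reaction energy at B3LYP-D3(BJ)/def2-SVP in the gas phase, in electronic energy, between the minima at the two ends of the path. The third value is a -39.1 kcal/mol reaction energy at ωB97M-V/def2-TZVP//B3LYP-D3(BJ)/def2-SVP in the gas phase, in electronic energy, between the separate, relaxed molecules of the two sides. The blind forecast of -27.0 kcal/mol for the reaction energy in electronic energy between the separate, relaxed molecules of the two sides at ωB97M-V/def2-TZVP//B3LYP-D3(BJ)/def2-SVP in the gas phase proved 12.1 kcal/mol too high.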